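`C[C:9]([CH:1]=[CH2:2])=[CH2:7].C/[CH:5]=[CH:4]/C=O`

Student: How high is the barrier for joining these two molecules, and how does the number depend on the level that is named with it?

Tutor: Begin with the bonds. C2-C5 forms and C7-C4 forms; these are the two new bonds of the step. The diene `C[C:9]([CH:1]=[CH2:2])=[CH2:7]` has C2 and C7 as its two methylene ends, with C1 and C9 between them and a methyl group on C9. Its partner `C/[CH:5]=[CH:4]/C=O` carries a methyl group on C5 and the aldehyde group on C4. Inside the diene, C2-C1 drops to a single bond and C9-C7 drops to a single bond, while C1-C9 rises to a double bond. In the partner, C5-C4 drops to a single bond. The result is `C[C:9]1=[CH:1][CH2:2][C@H:5](C)[C@@H:4](C=O)[CH2:7]1`, a ring as drawn of six carbon atoms, with the methyl group on C5 next to the aldehyde group on C4.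

At the saddle point the reacting atoms form a ring of six atoms, the diene is s-cis, and the approach is exo.

Now the energies need a convention: the level is B3LYP-D3(BJ)/def2-SVP in the gas phase and the energies are given in electronic energy, unless something else is named; a barrier is counted from the separated molecules. The saddle point and the minima on both sides were optimised at that level; the other two levels are single points on those structures.

What does the climb from the separated molecules cost at each of the three levels? By the calculation, keeping the structures of the saddle point and of the minima on both sides as B3LYP-D3(BJ)/def2-SVP gave them, the barrier in electronic energy above the separated molecules in the gas phase is 13.6 kcal/mol at B3LYP-D3(BJ)/def2-SVP, 11.5 kcal/mol at PBE0-D3(BJ)/def2-SVP and 21.3 kcal/mol at ωB97X-D/def2-TZVP.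

How does the reaction energy come out at each of them? The geometry's own level yields a -41.6 kcal/mol reaction energy in electronic energy between the separate, relaxed molecules of the two sides at B3LYP-D3(BJ)/def2-SVP in the gas phase. The second level has a -52.0 kcal/mol reaction energy in electronic energy between the separate, relaxed molecules of the two sides at PBE0-D3(BJ)/def2-SVP//B3LYP-D3(BJ)/def2-SVP in the gas phase. The third level has a -41.8 kcal/mol reaction energy in electronic energy between the separate, relaxed molecules of the two sides at ωB97X-D/def2-TZVP//B3LYP-D3(BJ)/def2-SVP in the gas phase.

That leaves the shifts of the barrier against the geometry's own level, in the same order of levels. For the second level, in electronic energy in the gas phase, the change from B3LYP-D3(BJ)/def2-SVP to PBE0-D3(BJ)/def2-SVP//B3LYP-D3(BJ)/def2-SVP lowers the barrier, counted from the separated molecules, by 2.1 kcal/mol. For the third level, in electronic energy in the gas phase, the change from B3LYP-D3(BJ)/def2-SVP to ωB97X-D/def2-TZVP//B3LYP-D3(BJ)/def2-SVP raises the barrier, counted from the separated molecules, by 7.7 kcal/mol.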